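`[H]/N=C(/C)[C:2](=C)[CH2:7]/[C:6](=N/[H])[NH2:4]`

Four atoms make up the ring in which the bonds change at the saddle point: C2, N4, C6 and C7. In the reactant `[H]/N=C(/C)[C:2](=C)[CH2:7]/[C:6](=N/[H])[NH2:4]` three of its edges are already there as drawn. C2 carries the methylene carbon C7, C7 is joined to the amidine carbon C6, and C6 bears the amino nitrogen N4. The fourth edge, from N4 back to C2, is the one that is missing.

What has to happen to these edges? C2-N4 forms. C7-C2 breaks, and C6-N4 breaks. C7-C6 rises to a double bond. The amino group thus moves from C6 to C2, and the molecule comes apart into `N=[C:6]=[CH2:7]`, which keeps C6 and C7, and `[H]/N=C(/C)[C:2](=C)[NH2:4]`, which keeps C2 and now holds N4.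

Where do the structures come from? The saddle point and the minima on both sides of it were optimised at B3LYP-D3(BJ)/def2-SVP in the gas phase; each other level named below is a single point on those same structures.

From where is the climb counted, and in which kind of energy? Throughout this text, barriers are counted from the minimum at the reactant end of the path; unless something else is named they are given in electronic energy, in the gas phase, at B3LYP-D3(BJ)/def2-SVP.

How high is the barrier at the level of the geometry, and what do the two other levels give for it? Taking one level after another, the barrier in electronic energy above the minimum at the reactant end of the path in the gas phase, always with the saddle point and the minima on both sides as optimised at B3LYP-D3(BJ)/def2-SVP, comes to 92.8 kcal/mol at B3LYP-D3(BJ)/def2-SVP, 93.8 kcal/mol at M06-2X/def2-TZVP and 93.7 kcal/mol at ωB97M-V/def2-TZVP.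

What does the step cost from end to end? At the geometry's own level the two fragments come out with a reaction energy of 31.4 kcal/mol in electronic energy between the minima at the two ends of the path at B3LYP-D3(BJ)/def2-SVP in the gas phase. The next level yields a reaction energy of 30.7 kcal/mol in electronic energy between the minima at the two ends of the path at M06-2X/def2-TZVP//B3LYP-D3(BJ)/def2-SVP in the gas phase. The third level yields a reaction energy of 32.0 kcal/mol in electronic energy between the minima at the two ends of the path at ωB97M-V/def2-TZVP//B3LYP-D3(BJ)/def2-SVP in the gas phase.

How far does the barrier differ once the geometry's own level is exchanged for the last of the three? Here, in electronic energy in the gas phase, the change from B3LYP-D3(BJ)/def2-SVP to ωB97M-V/def2-TZVP//B3LYP-D3(BJ)/def2-SVP moves the barrier, counted from the minimum at the reactant end of the path, by 0.9 kcal/mol, which counts as about the same.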